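`O=[C:5]1[O:3][CH2:8][CH:7]=[CH:1][C@H:4]1c1ccncc1`

A: The bonds to break are C4-C5 and C8-O3. C4-C1 rises to a double bond, C7-C8 rises to a double bond, O3-C5 rises to a double bond, and C1-C7 drops to a single bond.

B: Let us check that against the drawing. What does the reactant look like?

A: `O=[C:5]1[O:3][CH2:8][CH:7]=[CH:1][C@H:4]1c1ccncc1` is a six-membered ring of C5, O3, C8, C7, C1 and C4. C5 carries the carbonyl oxygen, C7 and C1 share the double bond of the ring, and C4 bears the pyridine ring.

B: Then breaking those two ring bonds releases C5 and O3 as one unit, along with the carbonyl oxygen. What is that unit, and what stays behind?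

A: The unit is `O=C=O`. What stays behind is an open chain of C4, C1, C7 and C8, `[CH2:8]=[CH:7]/[CH:1]=[CH:4]\c1ccncc1`, with the pyridine ring still on C4.

B: Where do the structures for this step come from?

A: The saddle point and the minima on both sides were optimised at B3LYP-D3(BJ)/def2-SVP. Every other level here is a single point on those structures.

B: That leaves two open questions. How high is the barrier at the level of the optimisation, and which sign does the reaction energy take? And what do the other levels give for this same saddle point?

A: Barriers are counted from the reactant at its lowest located minimum; unless something else is named they are given in electronic energy, in the gas phase, at B3LYP-D3(BJ)/def2-SVP. The step comes out with a 41.1 kcal/mol barrier in electronic energy above the reactant at its lowest located minimum at B3LYP-D3(BJ)/def2-SVP in the gas phase. For the two sides, the calculation has a reaction energy of -2.2 kcal/mol in electronic energy between the separate, relaxed molecules of the two sides at B3LYP-D3(BJ)/def2-SVP in the gas phase.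

B: Now the first of the single points. What does it give for the barrier and for the two sides?

A: This saddle point carries a 49.2 kcal/mol barrier in electronic energy above the reactant at its lowest located minimum at M06-2X/6-31G(d)//B3LYP-D3(BJ)/def2-SVP in the gas phase. The two sides stand at a reaction energy of 4.0 kcal/mol in electronic energy between the separate, relaxed molecules of the two sides at M06-2X/6-31G(d)//B3LYP-D3(BJ)/def2-SVP in the gas phase. As for the shift, set against B3LYP-D3(BJ)/def2-SVP, M06-2X/6-31G(d)//B3LYP-D3(BJ)/def2-SVP raises the barrier, counted from the reactant at its lowest located minimum, by 8.1 kcal/mol, both in electronic energy in the gas phase.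

B: Keep those structures and take the next level. What are the values there?

A: The step now has a 48.2 kcal/mol barrier in electronic energy above the reactant at its lowest located minimum at M06-2X/def2-TZVP//B3LYP-D3(BJ)/def2-SVP in the gas phase. Its two sides come to a reaction energy of -2.1 kcal/mol in electronic energy between the separate, relaxed molecules of the two sides at M06-2X/def2-TZVP//B3LYP-D3(BJ)/def2-SVP in the gas phase. For the shift, set against B3LYP-D3(BJ)/def2-SVP, M06-2X/def2-TZVP//B3LYP-D3(BJ)/def2-SVP raises the barrier, counted from the reactant at its lowest located minimum, by 7.2 kcal/mol, both in electronic energy in the gas phase.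

B: On to a further level. Which values belong to it?

A: Here the saddle point carries a 46.5 kcal/mol barrier in electronic energy above the reactant at its lowest located minimum at PBE0-D3(BJ)/def2-SVP//B3LYP-D3(BJ)/def2-SVP in the gas phase. The two sides stand at a reaction energy of 4.9 kcal/mol in electronic energy between the separate, relaxed molecules of the two sides at PBE0-D3(BJ)/def2-SVP//B3LYP-D3(BJ)/def2-SVP in the gas phase. The shift is plain as well: set against B3LYP-D3(BJ)/def2-SVP, PBE0-D3(BJ)/def2-SVP//B3LYP-D3(BJ)/def2-SVP raises the barrier, counted from the reactant at its lowest located minimum, by 5.4 kcal/mol, both in electronic energy in the gas phase.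

B: And the remaining level?

A: The step comes out with a 44.6 kcal/mol barrier in electronic energy above the reactant at its lowest located minimum at PBE0-D3(BJ)/def2-TZVP//B3LYP-D3(BJ)/def2-SVP in the gas phase. Its two sides come to a reaction energy of -0.2 kcal/mol in electronic energy between the separate, relaxed molecules of the two sides at PBE0-D3(BJ)/def2-TZVP//B3LYP-D3(BJ)/def2-SVP in the gas phase. Finally, set against B3LYP-D3(BJ)/def2-SVP, PBE0-D3(BJ)/def2-TZVP//B3LYP-D3(BJ)/def2-SVP raises the barrier, counted from the reactant at its lowest located minimum, by 3.6 kcal/mol, both in electronic energy in the gas phase.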